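`[CH2:9]=[CH2:7].NO[CH2:1][NH2:2]`

The case turns on a ring of six atoms: C7, H1, C1, N2, H2 and C9. The reaction as drawn is `[CH2:9]=[CH2:7].NO[CH2:1][NH2:2]>>[CH3:9][CH3:7].[H]/[N:2]=[CH:1]/ON`. Read as a transfer, the alkene `[CH2:9]=[CH2:7]` takes on two hydrogens and appears as `[CH3:9][CH3:7]`, while `[NH2:2][CH2:1]ON` gives up two hydrogens and appears as `[H]/[N:2]=[CH:1]/ON`. H1 leaves C1 and ends on C7; H2 leaves N2 and ends on C9. Two bonds form, C7-H1 and C9-H2, and two break, H1-C1 and H2-N2. Within the ring, C1-N2 rises to a double bond, and C7-C9 drops to a single bond. The oxygen on C1, with its terminal nitrogen, stands on both sides of the arrow and takes no part in the list of changing bonds. One hydrogen passes from carbon to carbon and the other from nitrogen to carbon, so the ring holds two unlike transfers.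

Numbers come next, and two conventions with them. What follows is electronic energy at B3LYP-D3(BJ)/def2-SVP in the gas phase wherever nothing else is named, with each barrier counted from the complex of the two partners. By bond order is meant the Wiberg bond order in the IAO basis. The path runs in one stage.

Where on the path does the transition state lie? The transition state comes at 47% of the stretch of the path in which the bonds change, and judged by how far the bond changes have come, the transition state is central. How high does it stand? In the calculation, the climb comes out as a 34.5 kcal/mol barrier in electronic energy above the complex of the two partners at B3LYP-D3(BJ)/def2-SVP in the gas phase. Beside it stands a 43.4 kcal/mol barrier in electronic energy above the complex of the two partners at ωB97M-V/def2-TZVP//B3LYP-D3(BJ)/def2-SVP in the gas phase.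

The atoms to watch there are H1, between C1 and C7, and H2, between N2 and C9. How far has each of their bonds come at that point? At 47% of the stretch of the path in which the bonds change the electronic energy at B3LYP-D3(BJ)/def2-SVP in the gas phase is 34.5 kcal/mol above the complex of the two partners, with C7-H1 at 1.33 Å (bond order 0.53), C9-H2 at 1.51 Å (0.33), H1-C1 at 1.44 Å (0.41), H2-N2 at 1.19 Å (0.59). Of the two new bonds, at the transition state, C7-H1 is further along than C9-H2. Of the two that break, at the transition state, H2-N2 is less advanced than H1-C1. For the hydrogen H1, at the transition state, H1-C1 and C7-H1 are about equally far along.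

Then the same four bonds, C7-H1, C9-H2, H1-C1 and H2-N2, come up once more. At 73% of the stretch of the path in which the bonds change the electronic energy at B3LYP-D3(BJ)/def2-SVP in the gas phase is 10.9 kcal/mol above the complex of the two partners, with C7-H1 at 1.11 Å (bond order 0.87), C9-H2 at 1.11 Å (0.82), H1-C1 at 1.73 Å (0.09), H2-N2 at 1.61 Å (0.13). At 73% of that stretch the path is not yet at its end: the energy there lies 27.6 kcal/mol above the minimum at the product end of the path. The calculation gives a reaction energy in electronic energy between the minima at the two ends of the path at B3LYP-D3(BJ)/def2-SVP in the gas phase that comes to -16.7 kcal/mol.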